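How far does the barrier of this step depend on the calculation, and what do I allow for on a next step of the same kind?

Start with what sits on and next to the reacting atoms in the reaction as drawn: `C[C:1]1=[C:2](Cl)[CH2:9][O:3][C:6](=O)[CH2:4]1>>C[C:1]([C:2](Cl)=[CH2:9])=[CH2:4].O=[C:6]=[O:3]`. The step drawn here, read from left to right, is a retro-hetero-Diels-Alder loss of carbon dioxide from a 3,6-dihydro-2-pyranone to a diene.

The reactant is a six-membered ring of five carbons and one oxygen; going round it, the atoms are C1, C2, C9, O3, C6 and C4. C1 bears a methyl group and C2 a chlorine atom, and these two carbons share the ring's carbon-carbon double bond. C9 and C4 are methylene groups, C9 bonded to C2 and C4 bonded to C1. O3 is the ring oxygen, with C9 on one side and C6 on the other. C6 is a carbonyl carbon: it bears an oxygen outside the ring, along with O3 and C4, and with O3 it makes up the ester group of the ring.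

Two bonds break, C4-C6 and C9-O3, and the ring opens into two molecules. One is carbon dioxide, made of C6, O3 and the carbonyl oxygen: O3-C6 rises to a double bond. The other is the open chain of the four remaining carbons. In it, C4-C1 rises to a double bond, C2-C9 rises to a double bond, and C1-C2 drops to a single bond. The methyl group stays on C1 and the chlorine on C2, while C4 and C9 are now the methylene ends of the diene.

Gas phase, electronic energies, barriers from the reactant at its lowest located minimum; the geometries come from B3LYP-D3(BJ)/def2-SVP. The barrier of this step: 41.3 kcal/mol at B3LYP-D3(BJ)/def2-SVP; 46.1 kcal/mol at ωB97M-V/def2-TZVP; the move, +4.8 kcal/mol. For that change the class's median is +5.8 kcal/mol over 476 steps computed alike; eight of ten lie between +4.9 kcal/mol and +7.3 kcal/mol; this step lies under the lower end of that span. What to allow for on a next step of this class computed alike: 1.5 kcal/mol around the barrier at B3LYP-D3(BJ)/def2-SVP with the class's median added, as in eight of ten or more of these steps. Held against this step: the sum, 47.1 kcal/mol, lies 1.0 kcal/mol from the barrier at ωB97M-V/def2-TZVP, 46.1 kcal/mol: inside the allowance.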